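I start from the drawing: `C[C:7]1=[N+:3]([O-:1])CCC1.FC(F)(F)[N:2]=[CH2:6]>>C[C@@:7]12CCC[N:3]1[O:1][N:2](C(F)(F)F)[CH2:6]2`. Partner A is `C[C:7]1=[N+:3]([O-:1])CCC1`, which bears O1, N3 and C7, and partner B is `[CH2:6]=[N:2]C(F)(F)F`, which bears N2 and C6. Partner A is drawn as a five-membered ring. C7 holds a methyl group, a ring carbon and N3, and it has no hydrogen. N3 bears the formal positive charge and O1 the formal negative one. In partner B, N2 bears the trifluoromethyl group and C6 is a methylene end.

As drawn, from left to right, this step is a 1,3-dipolar cycloaddition of a nitrone to an imine. This way round is computed here as a rival to the other one; whether partners of these two kinds take it in an experiment is not said here.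

Now I list the bond changes. Two bonds have to form: C7-C6 and O1-N2. C7-N3 drops to a single bond. C6-N2 drops to a single bond. The new ring in the product runs through O1, N2, C6, C7 and N3. C7 ends up with the methyl group, a ring carbon, N3 and C6 as neighbours.

That leaves me with open questions. Does the ring close in one stage, or does an intermediate sit on the way? Does one new bond run ahead of the other? Which partner gives electrons? I take them in turn, and I fix my terms for the bonds and atoms here: charges are IAO charges and bond orders are Wiberg bond orders in the IAO basis, at B3LYP-D3(BJ)/def2-SVP.

I go to the saddle point. It is exo and shows 1.83 Å for C7-C6 and 2.19 Å for O1-N2 at the transition state. For scale, I set beside these C7-C6 measuring 1.57 Å at the product end of the path and O1-N2 measuring 1.53 Å. The calculation also finds a single imaginary frequency of 295i cm-1. How is that motion shared between the new bonds? C7-C6 makes up 69% of the stretching of the two forming bonds in the imaginary mode, and O1-N2 makes up 31% of the stretching of the two forming bonds in the imaginary mode.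

Which new bond has come further? The bond order of C7-C6 at the transition state, 0.62, is larger than that of O1-N2, 0.31. C7-C6 stands at 66% of its change in bond order at the transition state, and O1-N2 stands at 33% of its change in bond order. Along the path O1-N2 lags behind C7-C6. Along the path the bonds change in one stage, and that settles my question about stages.

Where does this point lie between the two ends? The two forming bonds have made 49% of their change in bond order on average at the transition state, and the saddle point is central.

Next, the electrons. Partner A has given up 0.27 e of charge at the transition state, and partner B has taken up 0.27 e of charge at the transition state. I want to see this on single atoms. I look at O1, the atom drawn with the negative charge, and I find O1 with a charge of -0.53 e at the reactant end of the path. At the saddle point I find O1 with a charge of -0.30 e at the transition state. On the other partner I take the methylene end, with C6 with a charge of -0.03 e at the reactant end of the path. The saddle point then has C6 with a charge of -0.14 e at the transition state.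

Only the energy remains. Energies are given in electronic energy at ωB97M-V/def2-TZVP//B3LYP-D3(BJ)/def2-SVP in the gas phase, unless something else is named, and a barrier is counted from the separated molecules. How high is the climb? The calculation gives a barrier in electronic energy above the separated molecules at ωB97M-V/def2-TZVP//B3LYP-D3(BJ)/def2-SVP in the gas phase that comes to 17.3 kcal/mol. And where does the step end? I close with a 2.2 kcal/mol reaction energy in electronic energy between the separate, relaxed molecules of the two sides at ωB97M-V/def2-TZVP//B3LYP-D3(BJ)/def2-SVP in the gas phase.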